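Start with what is drawn. In `C=C[N:8]=[N+:4]=[N-:6].C1CC[C:9](=[CH2:3])C1>>C=C[N:8]1[N:4]=[N:6][CH2:3][C:9]12CCCC2` the azide carries a vinyl group on N8, and in `C[N:8]=[N+:4]=[N-:6].C1CC[C:9](=[CH2:3])C1>>C[N:8]1[N:4]=[N:6][CH2:3][C:9]12CCCC2` the same nitrogen carries a methyl group. The alkene partner is identical in both: a cyclopentane ring with a methylene end, C3, on the ring carbon C9. Two bonds form, N8-C9 and N6-C3, and they close a five-membered ring that shares C9 with the cyclopentane. C9-C3 drops to a single bond, and so does N8-N4. The one change therefore sits directly on an atom that gains a bond.

The forecaster assumed that the alkene would act as the electron-rich partner. It reasoned that electrons would flow mainly from the filled orbital of the alkene into the empty orbital of the azide. The forecaster argued that a vinyl group would extend the conjugation and lower that empty orbital. It thought that a methyl group would only weakly donate and would add no conjugation. The forecaster expected some of the vinyl gain to cancel, since conjugation in the starting azide should be partly lost as N8 pyramidalizes and the azide bends. It concluded that the vinyl member would have the lower barrier, and that the loss of conjugation would hold the gap down.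

Unless something else is named, an energy here is an electronic energy at ωB97M-V/def2-TZVP on geometries from B3LYP-D3(BJ)/def2-SVP in the gas phase and a barrier is counted from the separated molecules. On the order of the two members, the blind forecast that the vinyl member would have the lower barrier holds: the barrier in electronic energy above the separated molecules at ωB97M-V/def2-TZVP//B3LYP-D3(BJ)/def2-SVP in the gas phase for the vinyl member, 20.4 kcal/mol, is lower than that for the methyl member, 21.5 kcal/mol. The blind forecast of 1.5 kcal/mol for the gap by which the vinyl member would lie below the other, both barriers taken in electronic energy above the separated molecules at ωB97M-V/def2-TZVP//B3LYP-D3(BJ)/def2-SVP in the gas phase, came out 0.4 kcal/mol too large, which counts as a hit. Counted member against member, the barrier in electronic energy above the separated molecules at ωB97M-V/def2-TZVP//B3LYP-D3(BJ)/def2-SVP in the gas phase of the vinyl member lies 1.1 kcal/mol below that of the methyl member.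

What do the two transition states look like? Bond orders are Wiberg bond orders in the IAO basis and charges are IAO charges, at B3LYP-D3(BJ)/def2-SVP. In the calculation, the transition state is early in both members. The place to look is N8, the atom that carries the group, and then C9 and C3 of the alkene. Here the two members are about the same in the mean share of their change in bond order that the two forming bonds have made, the charge on N8, the charge on C9, the charge on C3 and the synchronicity, all at the transition state.

And what about the far end of the azide, where N6 meets C3? At that nitrogen, the charge on N6 at the transition state of the vinyl member, -0.14 e, is more positive than that at the transition state of the methyl member, -0.18 e.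

Where does the step end once the ring is closed? For the two triazoline products, the reaction energy in electronic energy between the separate, relaxed molecules of the two sides at ωB97M-V/def2-TZVP//B3LYP-D3(BJ)/def2-SVP in the gas phase for the vinyl member, -32.4 kcal/mol, is lower than that for the methyl member, -31.0 kcal/mol. A second pair of barriers closes the comparison: the barrier in electronic energy above the separated molecules at B3LYP-D3(BJ)/def2-SVP in the gas phase for the methyl member, 15.0 kcal/mol, is higher than that for the vinyl member, 13.6 kcal/mol.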